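A: Start at the reactant end, with the anion `c1cc([C:3]2([C:7](=[O:1])[N-:4][Br:6])CCC2)ccn1`. C3 is a carbon with four carbon neighbours. It belongs to a four-membered ring, completed by three methylene groups, and it also carries a pyridine ring, joined through the ring carbon opposite the ring nitrogen.

B: And the fourth neighbour of C3?

A: That is C7, a carbonyl carbon, double-bonded to O1 and single-bonded to N4. N4 bears the formal negative charge, and it also holds Br6.

B: Give me the whole step as drawn.

A: From end to end, the drawing runs `c1cc([C:3]2([C:7](=[O:1])[N-:4][Br:6])CCC2)ccn1>>c1cc([C:3]2([N:4]=[C:7]=[O:1])CCC2)ccn1.[Br-:6]`.

A: As drawn, from left to right, this step is a Hofmann rearrangement of an N-haloamide anion to an isocyanate and a halide ion.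

B: Read the bonds off the drawing for me.

A: C3-N4 forms. C3-C7 breaks. N4-Br6 breaks. That makes one new bond and two lost ones. C7-N4 rises to a double bond, and O1-C7 is drawn double on both sides. The neutral species on the right is `O=C=NC1(c2ccncc2)CCC1`, and beside it stands `[Br-]`, which now carries the negative charge. The pyridine ring and the four-membered ring are drawn alike on both sides.

B: On what footing do we compare points along this path?

A: What follows is electronic energy at B3LYP-D3(BJ)/ma-def2-SVP (with p functions on hydrogen) in a conductor-like polarizable continuum model of water, with each barrier counted from the minimum at the reactant end of the path, wherever nothing else is named; the geometries were optimised in that medium too. Bond orders are Wiberg bond orders in the IAO basis.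

B: Take C3-N4, C3-C7 and N4-Br6. Where do they stand on the climb?

A: At 24% of the stretch of the path in which the bonds change, the electronic energy at B3LYP-D3(BJ)/ma-def2-SVP (with p functions on hydrogen) in a conductor-like polarizable continuum model of water is 12.6 kcal/mol above the minimum at the reactant end of the path, with C3-N4 at 2.27 Å (bond order 0.12), C3-C7 at 1.71 Å (0.67), N4-Br6 at 2.39 Å (0.58).

B: Where does the transition state lie?

A: The transition state comes at 34% of the stretch of the path in which the bonds change.

B: How high is it?

A: The saddle point carries a barrier of 14.7 kcal/mol above the minimum at the reactant end of the path, in electronic energy at B3LYP-D3(BJ)/ma-def2-SVP (with p functions on hydrogen) in a conductor-like polarizable continuum model of water. Beside it stands a barrier of 20.0 kcal/mol above the minimum at the reactant end of the path, in electronic energy at ωB97M-V/def2-TZVP//B3LYP-D3(BJ)/ma-def2-SVP (with p functions on hydrogen) in a conductor-like polarizable continuum model of water.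

B: How far have the three bonds come at that saddle point?

A: The three forming and breaking bonds have made 43% of their change in bond order at the transition state, on average: by that measure (under 40% early, over 60% late) it is central; where it lies on the way, in per cent of the stretch, is another measure.

B: Do C3-C7, N4-Br6 and C3-N4 change together or one after the other?

A: Along the path C3-C7 changes before C3-N4, and along the path C3-N4 lags behind N4-Br6. The path has a single stage.

B: At what place on the stretch does each of the three reach the middle of its change?

A: N4-Br6 has made half of its change by 30% of the stretch of the path in which the bonds change; C3-C7 has made half of its change by 37% of that stretch; C3-N4 has made half of its change by 58% of that stretch.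

B: Now look at C3-N4 again, with C3-C7 and N4-Br6 beside it. Where do they stand at the close of the stretch?

A: At 100% of the stretch of the path in which the bonds change, the electronic energy at B3LYP-D3(BJ)/ma-def2-SVP (with p functions on hydrogen) in a conductor-like polarizable continuum model of water is 27.8 kcal/mol below the minimum at the reactant end of the path, with C3-N4 at 1.51 Å (bond order 0.86), C3-C7 at 2.20 Å (0.04), N4-Br6 at 3.20 Å (0.01). From the point at 100% of that stretch the energy has 15.0 kcal/mol yet to fall to the minimum at the product end of the path. The calculation gives a reaction energy that comes to -42.8 kcal/mol between the minima at the two ends of the path, in electronic energy at B3LYP-D3(BJ)/ma-def2-SVP (with p functions on hydrogen) in a conductor-like polarizable continuum model of water.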